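In `FC(F)(F)S[C:1]([O:3][CH2:7][CH:5]=[CH2:2])=[S:8]>>FC(F)(F)S[C:1](=[O:3])[S:8][CH2:2][CH:5]=[CH2:7]`, the bond to be made is S8-C2 and the bond to be broken is O3-C7. As drawn, from left to right, this step is a [3,3] rearrangement of an O-allylic thiono compound to the S-allylic thiolo compound, drawn as one step.

The reactant is a dithiocarbonate whose central carbon C1 carries three partners: S8 through a double bond, O3 through a single bond, and a sulfur atom that bears the trifluoromethyl group. O3 is bonded to the methylene carbon C7 of an allyl group; C7 is joined to the methine carbon C5, and C5 is joined by a double bond to the terminal methylene carbon C2. The product is the isomeric dithiocarbonate, with the allyl group on S8. At the central carbon, C1-O3 rises to a double bond and S8-C1 drops to a single bond. Within the allyl unit, C7-C5 rises to a double bond and C5-C2 drops to a single bond. C2, the terminal methylene carbon of the reactant, is the carbon bonded to S8 in the product, and C7, the methylene carbon bonded to O3 in the reactant, is the terminal methylene carbon of the product.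

Reaction energies are differences between the reactant and the product, each at its lowest located minimum; the geometries come from B3LYP-D3(BJ)/def2-SVP and stay the same at both levels; electronic energies in the gas phase are used throughout. At B3LYP-D3(BJ)/def2-SVP this step's reaction energy is -13.2 kcal/mol; at B3LYP-D3(BJ)/def2-TZVP it is -15.2 kcal/mol, a shift of -2.0 kcal/mol. Within the class, over 367 counted steps, shifts run from -2.7 kcal/mol to -1.8 kcal/mol in eight cases of ten, with a median of -2.3 kcal/mol; this step is among those counted and lies inside that span. On a further step of the class, take 2.3 kcal/mol off its reaction energy at B3LYP-D3(BJ)/def2-SVP to estimate the one at B3LYP-D3(BJ)/def2-TZVP, give or take 0.5 kcal/mol, that span's farthest reach from its median; that margin is on the change of level alone. For this step the rule yields -13.2 kcal/mol less 2.3 kcal/mol, that is -15.5 kcal/mol; at B3LYP-D3(BJ)/def2-TZVP the calculation gives -15.2 kcal/mol, a gap of 0.3 kcal/mol, inside the margin; taken over unchanged, the value at B3LYP-D3(BJ)/def2-SVP would lie 2.0 kcal/mol from the one at B3LYP-D3(BJ)/def2-TZVP.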